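`C[Si](C)(C)Oc1cc[c:4](-[c:9]2[n:1][o:3][c:2](=O)[o:7]2)cc1`

The question: which bonds change in this step, and what does the calculation give for its barrier and for a next step of the same class?

On the reacting carbon C9 sits a benzene ring, joined through C4. At the ring position opposite C4, that benzene ring bears an oxygen capped by a trimethylsilyl group. C9 is itself a member of a five-membered ring, in which it bears N1 and O7. O3 stands on N1, and C2 links O3 to O7 and carries a carbonyl oxygen outside the ring. The reaction as drawn is `C[Si](C)(C)Oc1cc[c:4](-[c:9]2[n:1][o:3][c:2](=O)[o:7]2)cc1>>C[Si](C)(C)Oc1cc[c:4]([N:1]=[C:9]=[O:7])cc1.O=[C:2]=[O:3]`. The step drawn here, read from left to right, is a loss of carbon dioxide from a dioxazolone to an isocyanate (the Lossen type).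

The reactant is one molecule with two rings, the benzene ring and the dioxazolone ring, and the products are two molecules. Three bonds break and one forms. Inside the five-membered ring, N1-O3 breaks and C2-O7 breaks. These two cuts divide the ring into two pieces: N1, C9 and O7 in one, O3, C2 and the carbonyl oxygen in the other. Outside that ring, C4-C9 breaks and C4-N1 forms. C4 and N1 are both neighbours of C9 in the reactant, so the benzene ring shifts by one atom, from carbon to nitrogen. C9-O7 rises to a double bond, and O3-C2 rises to a double bond. In the new isocyanate group, N1 bears C4 and C9, and C9 bears N1 and O7 alone. The second product is carbon dioxide, with C2 between O3 and the former carbonyl oxygen. The silicon and its ether oxygen carry none of the bonds that change.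

Both barriers are electronic energies in the gas phase, counted from the reactant at its lowest located minimum, on geometries from B3LYP-D3(BJ)/def2-SVP. This step's barrier is 41.6 kcal/mol at B3LYP/def2-SVP and 41.3 kcal/mol at B3LYP-D3(BJ)/def2-SVP: it moves by -0.3 kcal/mol. Its class, 132 steps computed alike, has a median of -0.3 kcal/mol for that change, with eight of ten from -0.5 kcal/mol to -0.1 kcal/mol: this step lies inside that span. The barrier at B3LYP/def2-SVP with the class's median added came within 0.2 kcal/mol of the barrier at B3LYP-D3(BJ)/def2-SVP in eight of ten or more of these steps: allow for as much on a next step of the class. For this step the sum is 41.3 kcal/mol and the barrier at B3LYP-D3(BJ)/def2-SVP 41.3 kcal/mol: 0.0 kcal/mol apart, within the allowance.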